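Let us start with what the forecaster could see: the drawn structures, the bonds that change, the level, the medium and the question, and nothing of the calculation. We put the step on the board: `COC(=O)[C@@:3]12C[C@H](Br)[C@@H:5]([CH:9]=[CH:1]1)[O:4][C:6]2=O>>COC(=O)[C:3]1=[CH:1][CH:9]=[CH:5][C@@H](Br)C1.O=[C:6]=[O:4]`. As drawn, from left to right, this step is a retro-Diels-Alder loss of carbon dioxide from the bicyclic adduct of a 2-pyrone and an alkene.

Reading the left side, C3 carries the ester group and is bonded to C1 and to the carbonyl carbon C6. C5 is bonded to O4, to C9 and to the carbon that bears bromine. O4 joins C5 to C6, and a double bond joins C1 and C9. Two bonds break, C3-C6 and C5-O4. On the way to the right side, C3-C1 and C9-C5 each rise to a double bond, C1-C9 drops to a single bond, and O4-C6 rises to a double bond in carbon dioxide.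

Now we follow the forecast. The forecaster reasoned that the ester group could take up negative charge as C3-C6 loosened. It reasoned that loosening this bond should cost little because C6 was already flanked by two oxygens. The forecaster thought the bromine-bearing carbon would make positive character at C5 unwelcome, so C5-O4 should stretch less than C3-C6. The forecaster reasoned that two strong bonds would have to weaken at once, and that the ester group and the developing conjugation should lower the cost. It concluded that the transition state should sit midway between reactant and product, with both bonds partly broken and the new double bonds partly formed.

We turn to the calculation. At the saddle point of this step it finds a single imaginary frequency of 597i cm-1. The path runs in one stage. Of the stretching of the two breaking bonds in the imaginary mode, C3-C6 makes up 69%, and of the stretching of the two breaking bonds in the imaginary mode, C5-O4 makes up 31%.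

Take the bond from C3 to the carbonyl carbon: the path carries us from C3-C6 at 1.55 Å at the reactant end of the path to C3-C6 at 1.88 Å at the transition state. The forecast of 2.30 Å for C3-C6 proved 0.42 Å too long. The bond from C5 to the ring oxygen runs from C5-O4 at 1.44 Å at the reactant end of the path to C5-O4 at 2.07 Å at the transition state. The forecast of 2.00 Å for C5-O4 proved 0.07 Å too short, which counts as a hit. The forecast that C5-O4 would stretch less than C3-C6 did not hold: by the transition state, C5-O4 has lengthened more.

Now the energy of the step. Unless the sentence names something else, read every energy as electronic energy at ωB97M-V/def2-TZVP on geometries from B3LYP-D3(BJ)/def2-SVP in the gas phase and every barrier as measured from the reactant at its lowest located minimum. Setting the two sides of the reaction against each other, we write down a reaction energy of -9.6 kcal/mol between the separate, relaxed molecules of the two sides, in electronic energy at ωB97M-V/def2-TZVP//B3LYP-D3(BJ)/def2-SVP in the gas phase. For the climb, the calculation gives a barrier that comes to 38.0 kcal/mol above the reactant at its lowest located minimum, in electronic energy at ωB97M-V/def2-TZVP//B3LYP-D3(BJ)/def2-SVP in the gas phase. The blind forecast of 31.0 kcal/mol for the barrier in electronic energy above the reactant at its lowest located minimum at ωB97M-V/def2-TZVP//B3LYP-D3(BJ)/def2-SVP in the gas phase proved 7.0 kcal/mol too low.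

That leaves the look of the transition state, and we need a yardstick for it: the bond orders are of Wiberg's kind, in the IAO basis and the charges are IAO charges, at B3LYP-D3(BJ)/def2-SVP. The bond order of C5-O4 at the transition state, 0.32, is smaller than that of C3-C6, 0.50. Around the ring, the same structure has C3-C1 with a bond order of 1.25 at the transition state, C9-C5 with a bond order of 1.38 and C1-C9 with a bond order of 1.48. In the departing fragment we find O4-C6 with a bond order of 1.52. The oxygen of that bond goes from O4 with a charge of -0.33 e at the reactant end of the path to O4 with a charge of -0.40 e at the transition state.

How far have the two breaking bonds come? C3-C6 has covered 44% of the way to its product bond order, and C5-O4 has covered 65% of the way to its product bond order. The two breaking bonds have made 55% of their change in bond order on average, and the calculation assigns the step a synchronicity of 0.81 at the transition state. The blind forecast that the transition state would be central holds: this is a central transition state.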